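`CC(=O)[N-:9][N+:2](C)=[CH2:6].CNC(=O)[CH:1]=[CH2:4]`

An acetyl group sits on N9 and a methyl group on N2 of the one molecule, and a methylcarbamoyl group sits on C1 of the other: `CC(=O)[N-:9][N+:2](C)=[CH2:6].CNC(=O)[CH:1]=[CH2:4]>>CNC(=O)[C@@H:1]1[N:9](C(C)=O)[N:2](C)[CH2:6][CH2:4]1`. The step drawn here, read from left to right, is a 1,3-dipolar cycloaddition of an azomethine imine to an alkene. In the azomethine imine `[CH2:6]=[N+:2](C)[N-:9]C(C)=O`, N2 is the middle atom of the dipole; it carries the formal positive charge and a double bond to C6, a methylene end. N9, the other end of the dipole, carries the formal negative charge and is joined to the carbonyl carbon of the acetyl group. The alkene `[CH2:4]=[CH:1]C(=O)NC` has a methylene end at C4 and, at C1, one hydrogen and the carbonyl carbon of the methylcarbamoyl group. Two bonds form: C6-C4 joins the two methylene ends, and N9-C1 joins the nitrogen with the acetyl group to the alkene carbon with the methylcarbamoyl group. In the same step C6-N2 drops to a single bond and C4-C1 drops to a single bond. The transition state has the exo shape, with methylcarbamoyl as the reference group, and the carbonyl group on C1 is s-trans. The product `CNC(=O)[C@H:1]1[CH2:4][CH2:6][N:2](C)[N:9]1C(C)=O` holds a new saturated five-membered ring of C1, N9, N2, C6 and C4; the formal charges are gone, and C1 is a stereocentre. Both barriers count from the separated molecules, at B3LYP-D3(BJ)/def2-SVP, with geometries and harmonic frequencies of that level, as ideal gases at 298.15 K and 1 atm each; in this class two molecules meet at the saddle point. A Gibbs free energy of activation adds to the electronic barrier the changes in zero-point energy, thermal enthalpy and, times minus the temperature, entropy. This step's barrier goes from 2.7 kcal/mol in electronic energy to 17.5 kcal/mol in free energy: by +14.8 kcal/mol. The entropy term alone comes to +13.9 kcal/mol: at the saddle point two molecules move as one unit, and free motion has turned into vibration. In the 101 steps counted for this class the median correction is +14.6 kcal/mol, four in five from +13.8 kcal/mol to +15.4 kcal/mol; this step's correction lies inside that range. Adding 14.6 kcal/mol to the electronic barrier of each of these steps gave the one in free energy to within 0.8 kcal/mol in at least four cases in five: the margin to keep. This step's own sum, 17.3 kcal/mol, misses the computed 17.5 kcal/mol by 0.2 kcal/mol: inside the margin.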